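`CC(=O)/[CH:8]=[N+:9](/C)[CH2-:4].FC(F)(F)[CH:3]=[CH2:5]`

Two carbon-carbon bonds have to be made, C8-C5 and C4-C3, and none has to be broken outright, in the reaction as drawn: `CC(=O)/[CH:8]=[N+:9](/C)[CH2-:4].FC(F)(F)[CH:3]=[CH2:5]>>CC(=O)[C@H:8]1[N:9](C)[CH2:4][C@@H:3](C(F)(F)F)[CH2:5]1`. As drawn, from left to right, this step is a 1,3-dipolar cycloaddition of an azomethine ylide to an alkene. The left side holds two molecules. The azomethine ylide `[CH2-:4]/[N+:9](C)=[CH:8]\C(C)=O` has a double bond between C8 and N9; N9 carries the formal positive charge and C4, a methylene end, the formal negative charge, while C8 bears an acetyl group and one hydrogen. The alkene `[CH2:5]=[CH:3]C(F)(F)F` has C5 as its methylene end, and C3 bears the trifluoromethyl group and one hydrogen. The right side holds one molecule, `CC(=O)[C@@H:8]1[CH2:5][C@H:3](C(F)(F)F)[CH2:4][N:9]1C`, a pyrrolidine: a saturated ring of five atoms, four of them carbon and one nitrogen. The bond C8-C5 joins the carbon with the acetyl group to the methylene end of the alkene, and the bond C4-C3 joins the methylene end of the ylide to the carbon with the trifluoromethyl group. C5-C3 drops to a single bond, and the carbon-nitrogen double bond of the ylide is a single bond on the right. The product is a neutral amine, with no formal charge on N9 or C4. C8 and C3 are stereocentres in the product as drawn. The transition state of this step is exo, and s-cis at the carbonyl group on C8. The geometries, the harmonic frequencies and the energies all come from one level, B3LYP-D3(BJ)/def2-SVP in the gas phase; the two reaction energies told here are taken between the separate, relaxed molecules of the two sides, as the product side's energy less the reactant side's; the class is one in which two molecules become one. For this step the calculation gives a reaction energy of -53.2 kcal/mol in electronic energy and of -48.5 kcal/mol with zero-point energy: its correction is +4.7 kcal/mol. The correction is a change in zero-point energy, the energy that every vibration keeps even at absolute zero: where two molecules join, part of their translation and rotation turns into new vibrations, which add to the product side's zero-point energy. Leaving the class aside and counting all 22,029 computed steps in which two molecules become one, none larger than 28 non-hydrogen atoms, the median correction is +4.5 kcal/mol, four in five from +3.4 kcal/mol to +5.6 kcal/mol; without a class to go by, the estimate is the electronic reaction energy plus 4.5 kcal/mol, give or take 1.1 kcal/mol. That margin comes from the classes counted, most of them cycloadditions, and holds less often outside them. In this one class 449 steps are counted: median correction +5.2 kcal/mol, four fifths of them between +4.6 kcal/mol and +6.3 kcal/mol; this step lies inside that range. The reaction energy with zero-point energy of a further step of this class is estimated by its electronic reaction energy plus 5.2 kcal/mol, the margin being 1.1 kcal/mol, as far as that range reaches from the median; what the margin covers is the correction's spread, not the error of a reaction energy. Here the rule by the count of molecules yields -48.7 kcal/mol and the calculation -48.5 kcal/mol: a gap of 0.2 kcal/mol, inside that rule's margin of 1.1 kcal/mol. By the class's median, -53.2 kcal/mol plus 5.2 kcal/mol, the estimate for this step is -48.0 kcal/mol: a gap of 0.5 kcal/mol to the computed -48.5 kcal/mol, inside the class's margin of 1.1 kcal/mol; on this step the rule by the count of molecules is the closer of the two.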